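Trace the addition of the cyclic borane to the terminal alkyne along its path, from the reactant end to the product end, and state where the transition state lies and how high it stands.

At the reactant end every bond stands as drawn on the left of this scheme: `CC(C)([N+](=O)[O-])[C:4]#[CH:9].C1CO[BH:3]O1>>CC(C)([N+](=O)[O-])[C:4](=[CH2:9])[B:3]1OCCO1`. The step drawn here, read from left to right, is a hydroboration of an alkyne by a free monomeric borane, boron and hydrogen adding to one side over four centres.

On the left, C4 and C9 are the two alkyne carbons, and C4-C9 is drawn triple. C4 is bonded to a carbon that bears two methyl groups and a nitro group, and C9 is the terminal carbon with one hydrogen of its own. The borane is a five-membered ring of one boron, two oxygens and two carbons. B3 is bonded to the two ring oxygens and to H3, and it has no bond to carbon on the left.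

On the right, C4 bears B3, C9 bears the former H3 beside its own hydrogen, and C4-C9 is drawn double. The ring stays whole, and so do the nitro group and the two methyl groups. In the drawing, C4-B3 and C9-H3 form and B3-H3 breaks. The two atoms of the borane thus go to two different alkyne carbons: boron to the inner one, C4, and hydrogen to the terminal one, C9.

For the energies along the path, unless the sentence names something else, read every energy as electronic energy at B3LYP-D3(BJ)/def2-SVP in the gas phase and every barrier as measured from the complex of the two partners. For the bonds, the charges are IAO charges and the bond orders are of Wiberg's kind, in the IAO basis.

The atoms to watch are C4 and B3 on the one side, C9 and H3 on the other: 26% of the way along the stretch of the path in which the bonds change, the electronic energy at B3LYP-D3(BJ)/def2-SVP in the gas phase lies 26.3 kcal/mol above the complex of the two partners; C4-B3 measures 2.19 Å (bond order 0.22), C9-H3 measures 2.19 Å (0.01), B3-H3 measures 1.21 Å (0.89).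

Where does the transition state lie? The transition state lies at 53% of the stretch of the path in which the bonds change.

How high does it stand? The climb to it is a 33.4 kcal/mol barrier in electronic energy above the complex of the two partners at B3LYP-D3(BJ)/def2-SVP in the gas phase, set beside a 34.4 kcal/mol barrier in electronic energy above the complex of the two partners at ωB97M-V/def2-TZVP//B3LYP-D3(BJ)/def2-SVP in the gas phase.

Is this transition state early or late? Early or late is judged here by the bond orders: on average the three forming and breaking bonds have come 31% of their way at the transition state (early under 40%, late over 60%), which makes it early; the place on the way, in per cent of the stretch, is a second measure.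

Which of the two new bonds, C4-B3 or C9-H3, has come further at that point? In the calculation, at the transition state, C9-H3 is less advanced than C4-B3.

As for the shape of the profile, the path has a single stage.

The pair to look at next is B3 and H3, with C4 and C9 beside them: 99% of the way along the stretch of the path in which the bonds change, the electronic energy at B3LYP-D3(BJ)/def2-SVP in the gas phase lies 14.9 kcal/mol below the complex of the two partners; C4-B3 measures 1.52 Å (bond order 0.91), C9-H3 measures 1.11 Å (0.91), B3-H3 measures 2.03 Å (0.04).

The path goes on beyond the point at 99% of that stretch: the energy there is still 35.9 kcal/mol above the minimum at the product end of the path. The calculation gives a reaction energy that comes to -50.8 kcal/mol in electronic energy between the minima at the two ends of the path at B3LYP-D3(BJ)/def2-SVP in the gas phase.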